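We start with what the drawings show. On the board we have two dienes, `[CH2:4]=[CH:1][C:8](=[CH2:3])Cl` and `[CH2:4]=[CH:1][C:8](=[CH2:3])F`, and each meets the same bromoquinone, `O=C1C=CC(=O)[C:6](Br)=[CH:9]1`. In the quinone, C6 bears the bromine and C9 bears a hydrogen. In the diene, the two methylene ends are C3 and C4. The halogen sits on C8, an inner diene carbon joined to C3, and C8 is not one of the atoms that form a new bond. That one group is the whole change between the two reactions: chlorine in the chloro member, fluorine in the fluoro member. Both reactions close C4-C6 and C3-C9. At the transition state the reacting atoms form a ring of six atoms, endo in both members.

What would we make of this from the structures alone? The forecaster reasoned that a halogen on this non-bonding carbon would act only indirectly. It expected lone-pair donation from the halogen to enlarge the orbital coefficient at C3, and it thought this would favour fluorine slightly. The forecaster judged that the inductive pull of fluorine would take that gain back. Chlorine was thought to have a marginal edge from its polarizability. The forecaster concluded that the two effects would nearly cancel and that the barriers would be about the same.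

Unless something else is named, an energy here is an electronic energy at ωB97M-V/def2-TZVP on geometries from B3LYP-D3(BJ)/def2-SVP in the gas phase, and a barrier is counted from the separated molecules. The blind forecast that the two barriers would come out about the same does not hold: the barrier in electronic energy above the separated molecules at ωB97M-V/def2-TZVP//B3LYP-D3(BJ)/def2-SVP in the gas phase for the fluoro member, 15.4 kcal/mol, is higher than that for the chloro member, 14.3 kcal/mol. As for the size, the blind forecast of 0.6 kcal/mol for the gap between the two barriers in electronic energy above the separated molecules at ωB97M-V/def2-TZVP//B3LYP-D3(BJ)/def2-SVP in the gas phase came out 0.5 kcal/mol too small. Going across the pair, the barrier in electronic energy above the separated molecules at ωB97M-V/def2-TZVP//B3LYP-D3(BJ)/def2-SVP in the gas phase of the fluoro member lies 1.1 kcal/mol above that of the chloro member.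

Now we look at each transition state in turn. The bond orders are of Wiberg's kind, in the IAO basis and the charges are IAO charges, at B3LYP-D3(BJ)/def2-SVP. We begin at C3, the neighbour of C8, and ask how far C3-C9 has come beside C4-C6. At the transition state of the chloro member, C4-C6 is less advanced than C3-C9, and C3-C9 is further along than C4-C6 at the transition state of the fluoro member. On the position along the path, the transition state is early in both members. Setting the two structures side by side on the board, the two members are about the same in the share of its change in bond order that C4-C6 has made, the share of its change in bond order that C3-C9 has made, the charge on C4, the charge on C6 and the charge on C9, all at the transition state. That leaves one reacting atom to look at, C3 itself: the charge on C3 at the transition state of the chloro member, -0.24 e, is more positive than that at the transition state of the fluoro member, -0.27 e.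

We then move to the end of the step, where the reaction energy in electronic energy between the separate, relaxed molecules of the two sides at ωB97M-V/def2-TZVP//B3LYP-D3(BJ)/def2-SVP in the gas phase for the fluoro member, -45.8 kcal/mol, is higher than that for the chloro member, -47.0 kcal/mol. Back at the barriers, now taken at the level of the geometries themselves, the barrier in electronic energy above the separated molecules at B3LYP-D3(BJ)/def2-SVP in the gas phase for the chloro member, 7.3 kcal/mol, is lower than that for the fluoro member, 8.8 kcal/mol.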